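`O[C:2](=[CH2:5])/[CH:7]=[CH:4]/O`

The bond to make is C4-C5, and the three to rework are C2-C5, C2-C7 and C4-C7, in this reaction: `O[C:2](=[CH2:5])/[CH:7]=[CH:4]/O>>O[C:2]1=[CH:7][C@H:4](O)[CH2:5]1`. A carbon-carbon bond forms, a carbon-carbon single bond becomes a double bond and two carbon-carbon double bonds become single bonds: this step and the other members of its class, steps that start from one molecule, taken from a public data set and computed anew, share this pattern of bonds. The sorting looks at the changing bonds and at which of them share an atom, at nothing beyond in the molecule; the members hold up to 10 non-hydrogen atoms. The starting material is an open chain of four carbons, a diene carrying two hydroxyl groups. Read along the chain, the carbons run C5, C2, C7, C4. C5 is the methylene end, with two hydrogens, and it is double-bonded to C2. C2 carries one hydroxyl group and no hydrogen, and a single bond joins it to C7. C7 bears one hydrogen and is double-bonded to C4, and that double bond is drawn trans. C4, the other chain end, bears one hydrogen and the second hydroxyl group. The two chain ends have to meet: C4-C5 forms between them. C2-C5 drops to a single bond, C4-C7 drops to a single bond, and C2-C7 rises to a double bond. The product `O[C:2]1=[CH:7][C@H:4](O)[CH2:5]1` is a cyclobutene, and what is new in it is the closed ring of four carbons. C4 is now a stereocentre with two ring bonds beside its hydrogen and hydroxyl group, and C5 is a ring methylene. Gas phase, electronic energies, barriers from the minimum at the reactant end of the path; the geometries come from B3LYP-D3(BJ)/def2-SVP. +0.2 kcal/mol: by so much this step's barrier moves from B3LYP-D3(BJ)/def2-SVP, 35.1 kcal/mol, to ωB97M-V/def2-TZVP, 35.3 kcal/mol. Over 388 steps of the class, computed alike, that change has a median of +1.2 kcal/mol; its middle eight tenths run from -0.1 kcal/mol to +2.5 kcal/mol: this step lies inside that span. A median move of +1.2 kcal/mol is less than the scatter around it: the allowance counts for more than the median; take the barrier at B3LYP-D3(BJ)/def2-SVP of a next step computed alike and add the median of its class; the barrier at ωB97M-V/def2-TZVP should lie within 1.3 kcal/mol of that: of the steps counted, eight of ten or more bear that out. Taken as it is, this step's barrier at B3LYP-D3(BJ)/def2-SVP misses the one at ωB97M-V/def2-TZVP by 0.2 kcal/mol; once the median is added the distance is 1.0 kcal/mol (the sum: 36.3 kcal/mol): within the allowance; for this one step adding the median widens the miss. This step is one of the 388 steps counted.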